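Let us put the step on the board: `c1(Br)ccc(c(c1)[C@]([NH+:5]1CCCC1)(OCC(F)(F)F)[O-:9])Cn1c(=O)cc(n(CC#CC)c1=O)N1CCC[C@@H](N)C1.c1[c:10](=[O:7])[nH:1]ccc1>>[C@H]1(CCCN(c2cc(=O)n(c(=O)n2CC#CC)Cc2ccc(cc2[C@@]([N:5]2CCCC2)([OH:9])OCC(F)(F)F)Br)C1)N.c1[n:1][c:10](ccc1)[OH:7]`.

The forecaster pictured the pyridone as a shuttle that gives H1 from N1 to O9 and takes H5 from N5 onto O7. The step is a proton relay by way of 2-pyridone that turns a zwitterionic tetrahedral adduct into the neutral form.

We read the drawing slowly. The central carbon of the substrate carries O9 with a negative charge, the pyrrolidine nitrogen N5 with a positive charge and H5, the trifluoroethoxy oxygen, and a brominated benzene ring. In the pyridone, N1 bears H1 and C10 bears O7. Two bonds form, O9-H1 and H5-O7, and two break, N5-H5 and N1-H1. On the right of the arrow the adduct is neutral and O7 bears the former H5.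

The forecaster reasoned that in the gas phase only closeness and the contacts to the pyridone stabilised the separated charges. It concluded that neutralising them should be strongly downhill, even with the pyridine tautomer to pay for, mistaking that tautomer for the less favoured one when in the gas phase it is slightly more stable than the pyridone. A step so exergonic should have an early, low barrier. The forecaster reasoned that zero-point loss in the transferring modes should lower the effective barrier further. The forecaster argued that the trifluoroethoxy group should temper the basicity of O9 somewhat. It judged O9 to be a very strong base all the same, set beside the pyridone nitrogen. H1 should therefore be shared at the transition state but sit closer to O9 than to N1. The forecaster expected H5 to be slightly behind H1, and it reasoned that the acidity of the ammonium proton and the pull of the developing pyridonate oxygen should clearly stretch N5-H5.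

Now the calculation. Both energies and geometries rest on a neural network potential, OrbMol v2. Barriers start from the reactant-side minimum, as gas-phase free energy (low modes after Grimme, 298 K, 1 atm); in that minimum the molecules lie together as one complex.

Beside the arrow we write a -1.0 kcal/mol reaction energy between the path's two minima, where the products stay together as one complex. At this level, and between these minima, the step is less downhill than the forecaster expected. The step has a barrier of 1.9 kcal/mol. The blind forecast of 3.0 kcal/mol for the barrier proved 1.1 kcal/mol too high. Just one starting conformer and arrangement of the partners was followed.

We turn to the geometry of the saddle point. GFN2-xTB provided the bond orders, of Wiberg's kind. Around H1 we note a bond order of 0.51 for O9-H1 in the transition structure and a bond order of 0.36 for N1-H1. On the oxygen side of that proton the board carries O9-H1 at 0.99 Å at the end of the path and an O9-H1 distance of 1.14 Å at the transition state. The forecast of 1.12 Å for O9-H1 lay 0.02 Å too short.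

On its nitrogen side we write an N1-H1 distance of 1.05 Å at the reactant end of the path and an N1-H1 distance of 1.35 Å in the transition structure.

Across the pyridone, the transition state has a bond order of 0.22 for H5-O7 and a bond order of 1.38 for O7-C10. The distances at that oxygen are an H5-O7 distance of 1.01 Å at the path's product end and an H5-O7 distance of 1.45 Å at the saddle. O9-H1 in the transition state, 1.14 Å, is shorter than H5-O7, 1.45 Å.

That leaves H5 at the pyrrolidine nitrogen, with a bond order of 0.67 for N5-H5 at the saddle point. The board gets an N5-H5 distance of 1.04 Å at the path's reactant end and an N5-H5 distance of 1.11 Å in the transition state. The guess of 1.20 Å for N5-H5 proved 0.09 Å too long. The potential aims to copy ωB97M-V with def2-TZVPD. The energy of the saddle point was lowered by three tenths of a kcal/mol, to match DFT on like steps.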